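`C/[CH:6]=[CH:5]/[O:2][C:3](N)=O`

The ring of atoms in which the bonds change holds four atoms at the saddle point, C3, O2, C5 and C6, in the reaction `C/[CH:6]=[CH:5]/[O:2][C:3](N)=O>>C[CH:6]([C:3](N)=O)[CH:5]=[O:2]`. What changes in this step is this: a carbon-carbon bond forms, a carbon-oxygen bond breaks, a carbon-oxygen single bond becomes a double bond and a carbon-carbon double bond becomes a single bond; the class of this step holds steps that start from one molecule, taken from a public data set and computed anew, that share one pattern of such changes with it. The class takes in which changing bonds share an atom and leaves out all else in a structure; in size the members go up to 10 non-hydrogen atoms.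

The reactant is a propenyl carbamate. O2 links the carbamoyl carbon C3 to the alkene carbon C5. C3 also carries an amino group and a carbonyl oxygen. C5 bears one hydrogen and is double-bonded to C6, and C6 bears one hydrogen and the methyl group. As drawn, C3 and C6 are joined through O2 and C5 alone, so the new bond links the two ends of a path of three bonds. C3-C6 forms and C3-O2 breaks. C5-O2 rises to a double bond, and C5-C6 drops to a single bond. The product is an aldehyde and a primary amide whose carbonyl carbons are both bonded to C6, with O2 as the aldehyde oxygen on C5. C6, an alkene carbon in the reactant, now bears four different groups: the methyl group, one hydrogen, the amide carbon C3 and the aldehyde carbon C5. It is drawn with no configuration.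

In this class one molecule passes through the saddle point; its barriers here are measured from the minimum at the reactant end of the path, at B3LYP-D3(BJ)/def2-SVP, gas phase, on that level's own geometries and harmonic frequencies. Zero-point energy is what a molecule's vibrations keep at absolute zero; a barrier takes in its change from starting point to saddle point. This step's barrier goes from 58.8 kcal/mol in electronic energy to 56.7 kcal/mol with zero-point energy: by -2.1 kcal/mol. Over 79 counted steps of the class: a median correction of -2.3 kcal/mol, -3.1 kcal/mol to -1.4 kcal/mol for four in five; this step's correction lies inside that range. For a further step of the class: its electronic barrier less 2.3 kcal/mol, margin 0.9 kcal/mol: enough in at least four of five counted steps. Here: 58.8 kcal/mol less 2.3 kcal/mol leaves 56.5 kcal/mol, against 56.7 kcal/mol computed: 0.2 kcal/mol apart, inside the margin.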